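A: How does this open chain turn into a ring: `C/[N:3]=[C:6](\c1ccoc1)[N:7]=[N+:9]=[N-:1]>>C[n:3]1[c:6](-c2ccoc2)[n:7][n:9][n:1]1`?

B: Start with the bonds. One bond has to be made, N3-N1, and none of the drawn connections has to be broken. Three others change their character: N3-C6 drops to a single bond, C6-N7 rises to a double bond, and N7-N9 drops to a single bond. N9-N1 ends as a ring bond.

Now walk along the chain on the left. N3 carries the methyl group and is double-bonded to C6. C6 carries the furan ring and is single-bonded to N7. From N7 the azide group runs on through N9 to N1, with a formal positive charge on N9 and a formal negative charge on N1. The atoms N3, C6, N7, N9 and N1 therefore make up a chain of five, and its two ends are N3 and N1. Joining those two ends is the whole change in connectivity: every atom keeps the neighbours it had, and N1 and N3 each gain one new neighbour. No atom leaves and no hydrogen moves, so reactant and product are isomers.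

On the right, N3 has three neighbours: the methyl carbon, C6 and N1. The product as drawn has a five-membered ring of four nitrogens and one carbon, and it bears no formal charges. The furan ring stands on C6 on both sides of the arrow and is the same ring in both.

What remains to ask is how high the pass between these two structures is.

Energies are electronic, at B3LYP-D3(BJ)/def2-SVP; the barrier is counted from the minimum at the reactant end of the path; each number in a solvent rests on single points at the gas-phase geometries and is set against the gas phase; 0.5 kcal/mol or less counts as about the same.

For this ring closure the calculation finds a barrier of 13.1 kcal/mol in the gas phase.

For acetonitrile, the conductor-like model lowers the barrier by 0.6 kcal/mol; SMD lowers it by 1.2 kcal/mol.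

For toluene, the conductor-like model lowers the barrier by 0.3 kcal/mol; SMD lowers it by 0.8 kcal/mol: the first counts as about the same as in the gas phase.

Between the two solvents in the conductor-like model the barrier differs by 0.3 kcal/mol, which counts as about the same.

N7 stands between C6 and N9 in both structures.

Charges are IAO charges.

The labelled atoms are N3 with its methyl group, C6 with its furan ring, and the azide nitrogens N7, N9 and N1; at them N3-N1 forms, N3-C6 drops to a single bond, C6-N7 rises to a double bond, N7-N9 drops to a single bond and N9-N1 ends as a ring bond.

The labelled atoms bear 0.25 e less charge, whatever its sign, at the transition state than at the reactant end of the path.

In every 100 steps computed alike whose labelled atoms bear over 0.10 e less charge, signs aside, at the transition state, acetonitrile in the conductor-like model lowers the barrier in 31, raises it in 33 and leaves it about the same in 36: this step belongs to the 31 with the lower barrier; in SMD acetonitrile lowers this step's barrier.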